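Notes to self on the step `C[C:7]12O[C:9]1(C=O)[N:8]=[CH:2]2>>C[c:7]1o[c:9](C=O)[n:8][cH:2]1`. Start with what sits where in the reactant `C[C:7]12[CH:2]=[N:8][C:9]1(C=O)O2`. C7 carries a methyl group, C9 carries a formyl group, and C2 carries only a hydrogen. The ring oxygen bridges C7 and C9, so these three atoms make a three-membered ring. C7, C9, N8 and C2 make a four-membered ring, with the imine double bond drawn between N8 and C2. The two rings share one edge, the bond between the two substituted carbons.

C9-C7 breaks, and that is the only bond that is lost as drawn; no bond forms and no hydrogen moves. Once the shared edge is gone, the oxygen, C9, N8, C2 and C7 are left as one five-membered ring, and the product `C[c:7]1[cH:2][n:8][c:9](C=O)o1` is drawn with that ring as an oxazole, methyl and formyl groups still on the same carbons. The other three changing bonds, C7-C2, C2-N8 and C9-N8, all lie in that new ring.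

What would one expect from the drawings alone? The forecaster reasoned that opening two fused small rings into such a product should release a great deal of energy. It reasoned that a step of this kind should have its transition state early, with the breaking bond not yet stretched much. For the barrier the forecaster argued that stretching the shared bond should cost something, but that the ring oxygen, N8 and the formyl group could take up developing charge and should bring the cost down. The forecaster thought that a single bond-breaking event, with the rest of the electrons just following, should give one smooth stage through one saddle point.

Now along the path. Two conventions: energies are given in electronic energy at B3LYP-D3(BJ)/def2-SVP in the gas phase, unless something else is named, and a barrier is counted from the minimum at the reactant end of the path; and by bond order is meant the Wiberg bond order in the IAO basis.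

The thing to watch is the shared edge, its length and its bond order. For a point in the opening part of the stretch, at 25% of the stretch of the path in which the bonds change the electronic energy at B3LYP-D3(BJ)/def2-SVP in the gas phase is 10.7 kcal/mol above the minimum at the reactant end of the path, with C9-C7 at 1.63 Å (bond order 0.77). Next to look at is the same bond close to the product end of the stretch, where at 94% of that stretch the energy is 28.4 kcal/mol, with C9-C7 at 2.01 Å (bond order 0.21).

Where is the saddle point between these? In the calculation the transition state comes at 86% of the stretch of the path in which the bonds change. On position, then: the blind forecast that the transition state would be early does not hold: judged by how far the bond changes have come, the transition state is late.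

How high is the top? The path itself has a 29.1 kcal/mol barrier in electronic energy above the minimum at the reactant end of the path at B3LYP-D3(BJ)/def2-SVP in the gas phase. The single-point refinement on the same geometries has a 32.9 kcal/mol barrier in electronic energy above the minimum at the reactant end of the path at ωB97M-V/def2-TZVP//B3LYP-D3(BJ)/def2-SVP in the gas phase. The blind forecast of 18.0 kcal/mol for the barrier in electronic energy above the minimum at the reactant end of the path at B3LYP-D3(BJ)/def2-SVP in the gas phase lies 11.1 kcal/mol under the calculated value.

Last item, the form of the profile: the blind forecast that the path would run in one stage holds: the path runs in one stage.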